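How far along its path does the saddle point of this step lie, and where does that place it among the steps of its class? At the reactant end of the path, before any bond has started to change, the molecule is the one on the left of this reaction: `CO[C:6](=O)[C@:8]1(C)[CH:3]=[CH:2][CH:4]=[C:7]1C>>CO[C:6](=O)[C@H:3]1[C:8](C)=[C:7](C)[CH:4]=[CH:2]1`. The step drawn here, read from left to right, is a [1,5]-sigmatropic shift of an acyl group around a cyclopentadiene ring.

The reactant has a ring of five carbon atoms, which run C8, C3, C2, C4, C7 and back to C8. Its two double bonds are C3-C2 and C4-C7, and the single bond C2-C4 joins them. C8 is the saturated ring atom, and it bears no hydrogen. It carries a methyl group and the ester group, and it is a stereocentre as drawn. The ester group is attached through C6, its carbonyl carbon, which also holds a doubly bonded oxygen and a methoxy oxygen. C3, one neighbour of C8 in the ring, bears one hydrogen. C7, the other neighbour, bears a methyl group, and C2 and C4 each bear one hydrogen.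

Read from the reactant end, the step makes one new bond and breaks one. C6-C3 forms, and C6-C8 breaks. C6 keeps both its oxygen atoms, so the ester group travels as a unit from C8 to C3. In the same step the double bonds of the ring shift by one position. C3-C2 drops to a single bond, and C4-C7 drops to a single bond. C8-C7 rises to a double bond, and C2-C4 rises to a double bond.

The product is a ring of the same five carbon atoms, now running C3, C8, C7, C4, C2 and back to C3. C3 is its saturated ring atom: it holds the ester group and its one hydrogen, and it is the stereocentre of the product as drawn. C8 and C7 each bear a methyl group and are joined by a double bond. C4 and C2 each keep one hydrogen and form the other double bond. C3 and C8 are neighbours in the ring in both structures, and C6 passes from one to the other.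

How far a bond has come means the share that it has made of its change in Wiberg bond order between the path's two ends; energies are electronic, at B3LYP-D3(BJ)/def2-SVP, in the gas phase, counted from the minimum at the reactant end of the path. 29.7 kcal/mol is the barrier, -1.5 kcal/mol the reaction energy. The saddle point in numbers: C6-C3 1.84 Å (bond order 0.47) and C6-C8 1.86 Å (bond order 0.45). The 97 steps of its class, computed alike, have a median of 50% for how far the two forming and breaking bonds have come at the saddle point, and eight of ten lie between 48% and 52%; here it is 50% on the mean: this step lies inside that span. Halved at the median of their reaction energies, -1.7 kcal/mol, these steps show a median of 49% at the saddle points of the half with the lower reaction energies and of 50% in the other half: within a point of each other: in this class the two halves do not part; this step is of the half with the higher reaction energies. Beside two other classes computed alike, from the most downhill on, each with its median reaction energy and the median of how far the bonds have come at its saddle points: a 1,3-dipolar cycloaddition of an azimine to an alkyne, 298 steps: -50.3 kcal/mol, 30%; a hetero-Diels-Alder reaction of a diene with a heterodienophile, 616 steps: -15.4 kcal/mol, 43%; this step's class, 97 steps: -1.7 kcal/mol, 50%. In this step's class the bonds have come within 2 points of the class's median in eight of ten or more of the steps: so much to allow for on a next step of the class.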